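The groups on the reacting atoms can be read off the drawing `COC(=O)O[C:6](/[CH:3]=[N:7]/C)=[N+:1]=[N-:5]>>COC(=O)O[c:6]1[cH:3][n:7](C)[n:5][n:1]1`: a methyl group on the imine nitrogen N7, one hydrogen on the imine carbon C3, and a methyl carbonate group, bound through oxygen, on the diazo carbon C6.

The step drawn here, read from left to right, is a ring closure of an alpha-diazoimine to a 1,2,3-triazole.

The reactant is an open chain in which C3 is double-bonded to N7 and single-bonded to C6, while C6 carries the diazo unit, with N1 as its central nitrogen, formally positive, and N5 as its terminal nitrogen, formally negative. The product is a triazole, a five-membered ring of two carbon and three nitrogen atoms. Its ring runs from C6 through C3, N7, N5 and N1 back to C6. The one new bond between atoms is N7-N5, which closes the ring by joining the imine nitrogen to the terminal diazo nitrogen. No bond breaks in the drawing. Written with localised bonds, N7-C3 and C6-N1 each drop to a single bond and C3-C6 rises to a double bond. The formal charges of the diazo unit are absent on the product side, and N7 carries three single bonds, to the methyl carbon, to C3 and to N5.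

By reaction energy is meant the difference between the reactant and the product, each at its lowest located minimum; electronic energies in the gas phase are used throughout; both levels are run on one set of geometries, from B3LYP-D3(BJ)/def2-SVP. This step's reaction energy reads -33.9 kcal/mol at M06-2X/def2-TZVP and -35.1 kcal/mol at ωB97M-V/def2-TZVP; that is a shift of -1.2 kcal/mol. Among the 92 steps counted for this class, the median shift is -2.4 kcal/mol and eight of ten fall between -2.9 kcal/mol and -1.8 kcal/mol; this step, one of those counted, lies over that span. As to a further step of the class, the class's rule gives that step's reaction energy at ωB97M-V/def2-TZVP as the one at M06-2X/def2-TZVP less 2.4 kcal/mol; 0.6 kcal/mol is the margin, as far as that span reaches from the median; such a margin covers the move from one level to the other and says nothing of the error left at the second. For this step the rule yields -33.9 kcal/mol less 2.4 kcal/mol, that is -36.3 kcal/mol, where ωB97M-V/def2-TZVP gives -35.1 kcal/mol, a gap of 1.2 kcal/mol, outside the margin.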